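Take this step and start with the groups on its reacting atoms: `N#CC/[CH:1]=[CH:6]/[CH:3]=[CH:7]/CCCC[CH:8]=[CH2:9]>>N#CC[C@@H:1]1[CH2:9][C@H:8]2CCCC[C@@H:7]2[CH:3]=[CH:6]1`. As drawn, from left to right, this step is an intramolecular Diels-Alder reaction. What sits at C1? A cyanomethyl group, with the cyano group one methylene away from the ring-forming carbon. C1 is double-bonded to C6, C6 is singly bonded to C3, and C3 is double-bonded to C7, and that gives you the diene of an open chain. And at the other end of the diene, on C7? A tether of four methylene groups, which ends at C8. C8 is double-bonded to C9, a terminal methylene carbon. What do you have on the product side? A bicyclic molecule: two six-membered rings that share one carbon-carbon bond. One ring runs C1, C9, C8, C7, C3, C6; the other holds C7, C8 and the four methylene groups. Which bonds are new? C7-C8 forms, and it is the shared bond; C1-C9 forms as well. Which bonds are gone? None breaks outright. C6-C1 drops to a single bond, C3-C7 drops to a single bond, and C8-C9 drops to a single bond, while C3-C6 rises to a double bond. C1, C7 and C8 are stereocentres as drawn. All energies are electronic energies in the gas phase; the two levels differ in how the energy is computed, not in the structures: the geometries are those of B3LYP-D3(BJ)/def2-SVP; reaction energies are differences between the reactant and the product, each at its lowest located minimum. The reaction energy of this step is -34.2 kcal/mol at B3LYP/def2-SVP, -42.2 kcal/mol at B3LYP-D3(BJ)/def2-SVP; the shift is -8.0 kcal/mol. Over 360 counted steps of this class, the median shift is -5.7 kcal/mol and eight of ten fall between -7.7 kcal/mol and -2.5 kcal/mol; this step is among those counted and lies under that span. For a further step of this class, its reaction energy at B3LYP/def2-SVP less 5.7 kcal/mol stands for the one at B3LYP-D3(BJ)/def2-SVP; 3.2 kcal/mol is the margin, as far as that span reaches from the median; what the margin covers is the shift's spread among the counted steps, not the error of either level. This step by the rule: -34.2 kcal/mol less 5.7 kcal/mol comes to -39.9 kcal/mol; the calculation at B3LYP-D3(BJ)/def2-SVP has -42.2 kcal/mol; the two values lie 2.3 kcal/mol apart, inside the margin; since the margin is the span's longer side, a step beyond the end nearer the median can still lie inside it.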